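Student: How high is the barrier for this step, and how far does that number differ from one level of theory to the next?

Tutor: Let us take it slowly and look at the drawing first: `C[C:2]1=[C:9](C)[N:1](c2ccccc2)[C:6](=[O:7])[C:3]1=O>>C[C:2](/[C:9](C)=[N:1]/c1ccccc1)=[C:3]=O.[C-:6]#[O+:7]`. On the left stands a five-membered ring made of N1, C6, C3, C2 and C9. N1 carries a phenyl group, and C9 and C2 each carry a methyl group. C6 and C3 are neighbouring carbonyl carbons: C6 holds O7 and is bonded to N1, while C3 holds the other oxygen and is bonded to C2.

Now compare the right side. Two bonds break, N1-C6 and C6-C3, and C6 leaves with O7 as a small molecule of its own. The ring is gone. N1-C9 rises to a double bond, C3-C2 rises to a double bond, C6-O7 rises to a triple bond, and C2-C9 drops to a single bond. The phenyl group stays on N1, and each methyl group stays on its carbon.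

As drawn, from left to right, this step is a loss of carbon monoxide from a pyrrole-2,3-dione to an imidoylketene.

The saddle point and the minima on both sides were optimised at B3LYP-D3(BJ)/def2-SVP. Each of the other levels is a single point on those structures. That leaves three open questions. How high is the barrier at the level of the optimisation? What do the other levels give for this one saddle point? How large is each shift?

Unless something else is named, an energy here is an electronic energy at B3LYP-D3(BJ)/def2-SVP in the gas phase, and a barrier is counted from the minimum at the reactant end of the path. For this step, the calculation finds a barrier of 45.4 kcal/mol in electronic energy above the minimum at the reactant end of the path at B3LYP-D3(BJ)/def2-SVP in the gas phase. The first single point gives a barrier of 45.5 kcal/mol in electronic energy above the minimum at the reactant end of the path at B3LYP/def2-SVP//B3LYP-D3(BJ)/def2-SVP in the gas phase. Next comes a barrier of 45.1 kcal/mol in electronic energy above the minimum at the reactant end of the path at M06-2X/6-31G(d)//B3LYP-D3(BJ)/def2-SVP in the gas phase. The third single point yields a barrier of 48.8 kcal/mol in electronic energy above the minimum at the reactant end of the path at PBE0-D3(BJ)/def2-TZVP//B3LYP-D3(BJ)/def2-SVP in the gas phase. The fourth yields a barrier of 43.8 kcal/mol in electronic energy above the minimum at the reactant end of the path at ωB97M-V/def2-TZVP//B3LYP-D3(BJ)/def2-SVP in the gas phase.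

What separates the two ends of the path, with the ring on one side and the two separate products on the other? The optimisation level itself brings a reaction energy in electronic energy between the minima at the two ends of the path at B3LYP-D3(BJ)/def2-SVP in the gas phase that comes to 36.0 kcal/mol. The first two single points bring a reaction energy in electronic energy between the minima at the two ends of the path at B3LYP/def2-SVP//B3LYP-D3(BJ)/def2-SVP in the gas phase that comes to 34.7 kcal/mol and a reaction energy in electronic energy between the minima at the two ends of the path at M06-2X/6-31G(d)//B3LYP-D3(BJ)/def2-SVP in the gas phase that comes to 32.0 kcal/mol. The other two bring a reaction energy in electronic energy between the minima at the two ends of the path at PBE0-D3(BJ)/def2-TZVP//B3LYP-D3(BJ)/def2-SVP in the gas phase that comes to 38.3 kcal/mol and a reaction energy in electronic energy between the minima at the two ends of the path at ωB97M-V/def2-TZVP//B3LYP-D3(BJ)/def2-SVP in the gas phase that comes to 27.9 kcal/mol.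

Now return to the barrier and take the shifts in the order you have just met. In electronic energy in the gas phase, the change from B3LYP-D3(BJ)/def2-SVP to B3LYP/def2-SVP//B3LYP-D3(BJ)/def2-SVP moves the barrier, counted from the minimum at the reactant end of the path, by 0.1 kcal/mol, which counts as about the same. Turning to the second single point, in electronic energy in the gas phase, the change from B3LYP-D3(BJ)/def2-SVP to M06-2X/6-31G(d)//B3LYP-D3(BJ)/def2-SVP moves the barrier, counted from the minimum at the reactant end of the path, by 0.3 kcal/mol, which counts as about the same. For the third, in electronic energy in the gas phase, the change from B3LYP-D3(BJ)/def2-SVP to PBE0-D3(BJ)/def2-TZVP//B3LYP-D3(BJ)/def2-SVP raises the barrier, counted from the minimum at the reactant end of the path, by 3.4 kcal/mol. And for the fourth, in electronic energy in the gas phase, the change from B3LYP-D3(BJ)/def2-SVP to ωB97M-V/def2-TZVP//B3LYP-D3(BJ)/def2-SVP lowers the barrier, counted from the minimum at the reactant end of the path, by 1.6 kcal/mol.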